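`C[Si](C)(C)/[CH:3]=[CH:8]/[CH2:6][B:7]1OCCO1`

Start with two bonds, B7-C3 and B7-C6, and with the reaction that holds them: `C[Si](C)(C)/[CH:3]=[CH:8]/[CH2:6][B:7]1OCCO1>>C[Si](C)(C)[C@@H:3]([CH:8]=[CH2:6])[B:7]1OCCO1`. As drawn, from left to right, this step is a 1,3-borotropic shift of an allylboron compound. What do you have on the left? You have a chain of three carbons, C3, C8 and C6, with a double bond between C3 and C8. C3 carries a trimethylsilyl group and one hydrogen, and C8 carries one hydrogen. C6 is a methylene group bonded to B7. The trimethylsilyl group and C6 are drawn trans across the double bond. B7 carries two oxygens, and a two-carbon bridge joins these oxygens to each other. That ring has five members. And what do you have on the right? B7-C3 is the new bond, and B7-C6 is gone. C6-C8 rises to a double bond, and C8-C3 drops to a single bond. C6 is now a methylene end bonded to C8 alone, and C8 and C6 form a vinyl group on C3. Which partners does C3 hold now? It holds four different ones: the silicon of the trimethylsilyl group, B7, C8 and one hydrogen. C3 is a stereocentre, drawn with one defined configuration. All energies are electronic energies in the gas phase; reaction energies are differences between the reactant and the product, each at its lowest located minimum; the two levels differ in how the energy is computed, not in the structures: the geometries are those of B3LYP-D3(BJ)/def2-SVP. For this step the calculation gives a reaction energy of 0.1 kcal/mol at B3LYP/def2-SVP and of -3.8 kcal/mol at B3LYP-D3(BJ)/def2-SVP: the reaction energy shifts by -3.9 kcal/mol; so the reaction energy changes sign with the level. Within the class, over 211 counted steps, the shift has its median at -1.9 kcal/mol; -2.9 kcal/mol to -0.8 kcal/mol holds eight of ten; this step is among those counted and lies under that span. For a further step in this class, the reaction energy at B3LYP-D3(BJ)/def2-SVP is estimated as the one at B3LYP/def2-SVP less 1.9 kcal/mol; 1.1 kcal/mol is the margin, that span's farthest reach from its median; that margin is on the change of level alone. On this step: 0.1 kcal/mol less 1.9 kcal/mol gives -1.8 kcal/mol; the calculation at B3LYP-D3(BJ)/def2-SVP has -3.8 kcal/mol; the difference, 2.0 kcal/mol, is outside the margin.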